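`O=[c:8]1[o:9][c:2](-c2ccccc2Cl)[n:6][s:3]1>>O=[C:8]=[O:9].Clc1ccccc1[C:2]#[N+:6][S-:3]`

`C[c:2]1[n:6][s:3][c:8](=O)[o:9]1>>C[C:2]#[N+:6][S-:3].O=[C:8]=[O:9]`

The two reactions drawn here belong to one class: read from left to right, each is a loss of carbon dioxide from a 1,3,4-oxathiazol-2-one to a nitrile sulfide.

The single change between the two structures is the group on C2: a 2-chlorophenyl ring in the 2-chlorophenyl member, a methyl group in the methyl member. Each reactant is a neutral five-membered ring that holds one oxygen, one sulfur, one nitrogen and two carbons. Going round it, C2 is bonded to N6, N6 to S3, S3 to C8, C8 to O9 and O9 to C2, and C8 also carries a carbonyl oxygen outside the ring. In both members C2-O9 breaks and S3-C8 breaks, and no new bond forms. The varied group stands directly on C2, a reacting atom whose bond to O9 breaks; the group's own bond to C2 stays intact, and in the 2-chlorophenyl member the chlorine sits on the ring carbon next to the one attached to C2. C8, O9 and the carbonyl oxygen make up the carbon dioxide, with C8-O9 drawn as a double bond. C2, N6 and S3 make up an open chain, the nitrile sulfide, with C2-N6 drawn as a triple bond, a formal positive charge on N6, a formal negative charge on S3, and the varied group on C2.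

The barriers are given in electronic energy, in the gas phase; the geometries come from B3LYP-D3(BJ)/def2-SVP for both levels; a gap is called only where it is larger than 1.0 kcal/mol; for either member a barrier is the height above the reactant at its lowest located minimum. At B3LYP/def2-SVP the barrier is 31.2 kcal/mol for the 2-chlorophenyl member and 33.5 kcal/mol for the methyl member; between the two lies a gap of 2.3 kcal/mol, the 2-chlorophenyl member being the lower. The 2-chlorophenyl member comes to a barrier of 31.0 kcal/mol at B3LYP-D3(BJ)/def2-SVP, the methyl member to one of 33.5 kcal/mol; between the two lies a gap of 2.5 kcal/mol, the 2-chlorophenyl member being the lower. Between B3LYP/def2-SVP and B3LYP-D3(BJ)/def2-SVP the two barriers move by -0.2 kcal/mol (the 2-chlorophenyl member) and 0.0 kcal/mol (the methyl member): the gap (the methyl member's barrier less the 2-chlorophenyl member's) goes from +2.3 kcal/mol to +2.5 kcal/mol and so moves by 0.2 kcal/mol. Among 189 counted pairs that 157 reactions of the class form, the same change of level moves a barrier by 0.2 kcal/mol in the median and a pair's gap by 0.1 kcal/mol, sizes without sign; eight of ten gaps move by 0.3 kcal/mol or less; where the gap is called at B3LYP/def2-SVP, in 73 pairs, the order holds at B3LYP-D3(BJ)/def2-SVP in 62, turns in none and is too close to call in 11; this pair is among those counted. When a further pair of the class is taken up, take the gap at B3LYP/def2-SVP as the estimate of the gap at B3LYP-D3(BJ)/def2-SVP, usually to within 0.3 kcal/mol; a barrier by itself moves by 0.2 kcal/mol in the median, at least twice as far as a gap (0.1 kcal/mol); how true either level is lies outside these numbers. For this pair the gap's move is 0.2 kcal/mol: within the 0.3 kcal/mol that covers eight cases of ten; the order of the two holds, with the 2-chlorophenyl member the lower at B3LYP/def2-SVP as at B3LYP-D3(BJ)/def2-SVP.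

How often such an estimate holds was counted on some computed cases of the class; for further cases it may hold less often.

On the same geometries the more reliable ωB97M-V/def2-TZVP gives barriers of 40.1 kcal/mol for the methyl member and 38.3 kcal/mol for the 2-chlorophenyl member.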